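On the board we have `C[N-:1][N+:9]#[C:5]C(F)(F)F.C/[CH:8]=[CH:6]\C=O>>C[N:1]1[N:9]=[C:5](C(F)(F)F)[C@H:8](C)[C@@H:6]1C=O`, and we begin with the groups that sit on the reacting atoms. The dipole `C[N-:1][N+:9]#[C:5]C(F)(F)F` bears a methyl group on N1 and a trifluoromethyl group on C5. The partner `C/[CH:8]=[CH:6]\C=O` bears a formyl group on C6 and a methyl group on C8. The second member swaps one group: `CC[C:5]#[N+:9][N-:1]C` bears an ethyl group on C5, and the partner stays as it is. The changed group stands directly on an atom that gains a bond. Two bonds form, C5-C8 and N1-C6, and a ring of five atoms closes. C8-C6 drops to a single bond, and C5-N9 drops from a triple to a double bond.

Before any number, what would we expect from these structures alone? The forecaster reasoned that C8 would be the electrophilic site of the partner, with the filled orbital of the dipole donating into the empty orbital of the partner mainly at the C5-C8 contact. It reasoned that an ethyl group on C5 would raise that filled orbital and make C5 a better nucleophile. It reasoned that a trifluoromethyl group would pull density off C5 and widen the gap between the two orbitals. The forecaster concluded that the ethyl member would have the lower barrier, and it guessed a figure for the gap between the two members.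

Here the level is ωB97M-V/def2-TZVP//B3LYP-D3(BJ)/def2-SVP in the gas phase, energies are told in electronic energy and a barrier is measured from the separated molecules, save where something else is named. The blind forecast that the ethyl member would have the lower barrier holds: the barrier in electronic energy above the separated molecules at ωB97M-V/def2-TZVP//B3LYP-D3(BJ)/def2-SVP in the gas phase for the ethyl member, 1.1 kcal/mol, is lower than that for the trifluoromethyl member, 2.9 kcal/mol. On the size of the difference, the blind forecast of 3.0 kcal/mol for the gap by which the ethyl member would lie below the other, both barriers taken in electronic energy above the separated molecules at ωB97M-V/def2-TZVP//B3LYP-D3(BJ)/def2-SVP in the gas phase, came out 1.2 kcal/mol too large, which counts as a hit. Set side by side on our board, the barrier in electronic energy above the separated molecules at ωB97M-V/def2-TZVP//B3LYP-D3(BJ)/def2-SVP in the gas phase of the ethyl member lies 1.8 kcal/mol below that of the trifluoromethyl member.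

Now we turn to the two transition states. We ask about C5-C8, the bond on the changed atom, and then about N1-C6. The bond orders are of Wiberg's kind, in the IAO basis, at B3LYP-D3(BJ)/def2-SVP. The two members are about the same in the mean share of their change in bond order that the two forming bonds have made, the share of its change in bond order that C5-C8 has made, the share of its change in bond order that N1-C6 has made and the synchronicity, all at the transition state. The transition state is early in both members.

Where does the step end for each member? In the calculation, the reaction energy in electronic energy between the separate, relaxed molecules of the two sides at ωB97M-V/def2-TZVP//B3LYP-D3(BJ)/def2-SVP in the gas phase for the ethyl member, -68.8 kcal/mol, is higher than that for the trifluoromethyl member, -71.2 kcal/mol. Last, we put the two barriers from the level of the geometries next to each other on the board: the barrier in electronic energy above the separated molecules at B3LYP-D3(BJ)/def2-SVP in the gas phase for the trifluoromethyl member, -1.7 kcal/mol, and that for the ethyl member, -2.3 kcal/mol, are about the same.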